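Let's look at what sits around the reacting atoms in `c1(c(C(=O)Nc2nccn2C)c[n:4]c2c1cccc2C(F)(F)F)O.C=C[CH2:5][Br:1]>>O=C(Nc1nccn1C)c1c[n+:4]([CH2:5]C=C)c2c(c1O)cccc2C(F)(F)F.[Br-:1]`. Take N4 in the substrate. It is a ring nitrogen with two ring neighbours and no substituent of its own: one neighbour is a ring carbon bearing hydrogen, the other a fusion carbon shared by the two six-membered rings. Does the trifluoromethyl group sit on either of them? It sits one atom further out, on the ring carbon bonded to that fusion carbon. The amide group does the same on the other side, on the ring carbon bonded to the hydrogen-bearing neighbour. And C5? In the allyl bromide it is a methylene carbon, with Br1 on one side and the carbon-carbon double bond on the other.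

In kind, the step is a substitution of halide by the ring nitrogen of a pyridine-type ring.

What has to change? N4-C5 forms and C5-Br1 breaks. In the product N4 carries a formal positive charge, and bromide stands apart as an anion.

You need some lengths to work with. The allyl bromide has C5-Br1 measuring 1.96 Å at the reactant end of the path. What does the transition state look like, and how nearly in line are the three atoms? The computed structure has N4-C5 of length 1.84 Å and C5-Br1 at 2.67 Å at the saddle point, with an angle N4-C5-Br1 of 170° in the transition state. The product has an N4-C5 separation of 1.49 Å at the path's end.

A word on terms: GFN2-xTB supplied charges and Wiberg bond orders. How far has each bond changed at the transition state? The calculation gives an N4-C5 bond order of 0.52 in the transition structure and a C5-Br1 bond order of 0.29. Which partner gives electrons? The substrate has given up charge at the transition state, and the allyl bromide has taken up charge at the transition state.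

Now, how large is the barrier? One note on the energy: the zero is the complex of the two partners, in gas-phase electronic energy, save where noted. Both energies and geometries were computed with a neural network potential, OrbMol v2. For this step the computation yields a 43.1 kcal/mol barrier. A single initial conformer stands behind the barrier. The potential aims to copy ωB97M-V with def2-TZVPD.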